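Which bonds does this step make and change, between which labelled atoms, and what stands at those atoms?

In `Cl[C:1]1=[CH:8][CH:3]=[CH:4]C1`, a cyclopentadiene ring, a chlorine atom sits on C1, one end of the diene that runs through C1, C8, C3 and C4. C4, the other end, carries one hydrogen, and a methylene carbon links C4 to C1. In `N#C[C:9]#[C:5]C#N`, each alkyne carbon, C9 and C5, carries a cyano group. The product is `N#C[C:9]1=[C:5](C#N)[C@@H:4]2C[C@@:1]1(Cl)[CH:8]=[CH:3]2`. As drawn, from left to right, this step is a Diels-Alder reaction with an alkyne as the dienophile.

Two bonds form: C1-C9 is a new bond, and C4-C5 is a new bond. They join the two alkyne carbons to the two ends of the diene. C9-C5, a triple bond in the alkyne, drops to a double bond. C1-C8 drops to a single bond, and C3-C4 drops to a single bond. C8-C3, single in the diene, rises to a double bond. No bond breaks. The product is bicyclic: C1, C9, C5, C4, C3 and C8 make a six-membered ring, and the methylene carbon bridges C1 and C4. In the product C1 is bonded to chlorine, C8, C9 and the methylene carbon, and C4 to hydrogen, C3, C5 and the methylene carbon.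

Both levels are run on one set of geometries, from B3LYP-D3(BJ)/def2-SVP; all energies are electronic energies in the gas phase; a reaction energy is the difference between the separate, relaxed molecules of the two sides. This step's reaction energy is -37.8 kcal/mol at B3LYP-D3(BJ)/def2-SVP and -32.5 kcal/mol at B3LYP-D3(BJ)/def2-TZVP: a shift of +5.3 kcal/mol. For this class (121 counted steps), the shift has a median of +5.7 kcal/mol, eight of ten from +4.9 kcal/mol to +8.3 kcal/mol; this step is among those counted and lies inside that span. For a further step of this class, add 5.7 kcal/mol to the value at B3LYP-D3(BJ)/def2-SVP, and the result estimates that step's reaction energy at B3LYP-D3(BJ)/def2-TZVP; 2.6 kcal/mol is the margin, that span's farthest reach from its median; that margin is on the change of level alone. This step by the rule: -37.8 kcal/mol plus 5.7 kcal/mol comes to -32.1 kcal/mol; at B3LYP-D3(BJ)/def2-TZVP the calculation gives -32.5 kcal/mol, 0.4 kcal/mol away, inside the margin. On the same geometries the more reliable ωB97M-V/def2-TZVP gives this step a reaction energy of -42.8 kcal/mol.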